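The bromo member: `C[c:1]1[n:7][n:4](-c2cccc(Br)c2)[c:5](=O)[o:9]1>>C[C:1]#[N+:7][N-:4]c1cccc(Br)c1.O=[C:5]=[O:9]`

The 1,3-dioxolan-2-yl member: `C[c:1]1[n:7][n:4](-c2cccc(C3OCCO3)c2)[c:5](=O)[o:9]1>>C[C:1]#[N+:7][N-:4]c1cccc(C2OCCO2)c1.O=[C:5]=[O:9]`

The pair shown is made of two reactions of a single class: from left to right as drawn, a loss of carbon dioxide from a 1,3,4-oxadiazol-2(3H)-one to a nitrile imine each time.

Each left-hand side holds a single molecule built on one five-membered ring of C1, N7, N4, C5 and O9, in which C1 carries a methyl group, C5 an exocyclic oxygen atom joined by a double bond, and N4 a benzene ring. Each right-hand side holds two molecules. One is carbon dioxide, made of C5, O9 and the exocyclic oxygen atom. The other is an open chain of C1, N7 and N4, with the methyl group on C1 and the benzene ring on N4. In both reactions, two bonds of the ring break, C1-O9 and N4-C5, and the five-membered ring is gone on the right-hand side. C5-O9 rises to a double bond. C1-N7 is drawn as a triple bond on the right-hand side, where N7 bears a positive formal charge and N4 a negative one. The changed group stands on the benzene ring, meta to the carbon bonded to N4. In the bromo member it is a bromine atom; in the 1,3-dioxolan-2-yl member it is a five-membered ring of two oxygen atoms and three carbon atoms, bonded through the carbon between the two oxygens. On both sides of each reaction this group stands further off, on no labelled atom and next to none.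

The four reaction energies are computed at B3LYP-D3(BJ)/def2-SVP for the gas phase; two reaction energies within 1.0 kcal/mol of each other are too close to call; otherwise the more negative one is named as the lower; a reaction energy is, for both members, the difference between the separate, relaxed molecules of the two sides, left-hand side subtracted from right-hand side; the structures of reactants and products were optimised once, at B3LYP-D3(BJ)/def2-SVP, and their harmonic frequencies come from that level too; free energy is meant at 298.15 K, with each molecule as an ideal gas at 1 atm; where one molecule becomes two, vibration is traded for the free motion of a further molecule, and the entropy so gained puts the reaction energy in free energy below the electronic one.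

For the reaction energy in electronic energy the calculation returns 43.9 kcal/mol for the bromo member and 44.4 kcal/mol for the 1,3-dioxolan-2-yl member; with a difference of 0.5 kcal/mol no lower member is named.

The bromo member has a reaction energy of 27.2 kcal/mol in free energy, the 1,3-dioxolan-2-yl member one of 28.4 kcal/mol: a difference of 1.2 kcal/mol, and the bromo member lies lower.

On paper, the 1,3-dioxolan-2-yl member's reaction forwards and the bromo member's backwards add up to an exchange, whose energy is the 1,3-dioxolan-2-yl member's reaction energy less the bromo member's.

Between electronic energy and free energy the shifts in reaction energy are -16.7 kcal/mol for the bromo member, -16.0 kcal/mol for the 1,3-dioxolan-2-yl member; the difference between the two changes by 0.7 kcal/mol, from +0.5 kcal/mol to +1.2 kcal/mol.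

In this class, where 86 pairs of 41 reactions are counted, a reaction energy shifts by 16.4 kcal/mol in the median, a difference by 0.3 kcal/mol (sizes only); eight in ten differences change by 0.7 kcal/mol at most; ranking is possible in electronic energy for 49 pairs: in free energy the ranking comes out the same in 44, opposite in none, too close to call in 5; this pair was itself counted.

If the pair is a new one of this class, take the difference as it stands in electronic energy and use that value in free energy: eight pairs out of ten stay within 0.7 kcal/mol; in 44 of the 49 ranked pairs the lower member stays the same; one reaction energy alone shifts by 16.4 kcal/mol in the median, at least double the 0.3 kcal/mol of a difference; the 0.7 kcal/mol reflects how the differences scatter, not how accurate the harmonic treatment is.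

This pair: a change of 0.7 kcal/mol in the difference, within the 0.7 kcal/mol that covers eight pairs in ten; no ranking can be given in electronic energy; in free energy the bromo member is the lower.

How often such an estimate holds was counted on some computed cases of the class; for further cases it may hold less often.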